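Start with the drawing: `C[Si](C)(C)[N:3]=[N+:1]=[N-:2].Fc1cccc([C:4]#[CH:9])c1>>C[Si](C)(C)[n:3]1[n:1][n:2][cH:9][c:4]1-c1cccc(F)c1`. An azide meets the terminal alkyne `[CH:9]#[C:4]c1cccc(F)c1`, whose inner carbon C4 carries the fluorophenyl ring and whose end carbon C9 carries a hydrogen. The trimethylsilyl group sits directly on N3, the nitrogen that bonds to C4, and the end nitrogen N2 bonds to C9. Those two new bonds, N3-C4 and N2-C9, close a ring of five atoms in the product `C[Si](C)(C)n1nncc1-c1cccc(F)c1`, where the nitrogen with the silicon on it stands next to the carbon with the aryl ring on it.

The second reaction swaps one thing: the azide becomes `N#CC[N:3]=[N+:1]=[N-:2]`, with a cyanomethyl group on N3. The alkyne stays as it is. The change sits on an atom that gains a bond, and that atom ends up beside the aryl ring.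

The forecaster reasoned that the cyanomethyl group would draw electrons through its saturated carbon and lower the empty orbital of the azide. It reasoned that the trimethylsilyl group would donate toward nitrogen and make the azide a sluggish partner for an ordinary alkyne. The forecaster pictured the group on N3 brought right up to the aryl ring in this orientation. It expected the cyanomethyl group to swing aside and the trimethylsilyl group to twist the ring out of conjugation at some cost in distortion. The forecaster concluded that both effects would point one way. It expected the lower barrier for the cyanomethyl member and guessed a size for the gap.

The level is ωB97M-V/def2-TZVP//B3LYP-D3(BJ)/def2-SVP in the gas phase, the energies are given in electronic energy and a barrier is counted from the separated molecules, unless something else is named. Now the ordering of the two members. The blind forecast that the cyanomethyl member would have the lower barrier holds: the barrier in electronic energy above the separated molecules at ωB97M-V/def2-TZVP//B3LYP-D3(BJ)/def2-SVP in the gas phase for the trimethylsilyl member, 20.5 kcal/mol, is higher than that for the cyanomethyl member, 17.4 kcal/mol. On the size of the gap, the blind forecast of 2.5 kcal/mol for the gap by which the cyanomethyl member would lie below the other, both barriers taken in electronic energy above the separated molecules at ωB97M-V/def2-TZVP//B3LYP-D3(BJ)/def2-SVP in the gas phase, came out 0.6 kcal/mol too small, which counts as a hit. In the calculation, the barrier in electronic energy above the separated molecules at ωB97M-V/def2-TZVP//B3LYP-D3(BJ)/def2-SVP in the gas phase of the trimethylsilyl member lies 3.1 kcal/mol above that of the cyanomethyl member.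

Now the transition state of each member, where the reacting atoms form a ring of five atoms. The bond to ask about is N3-C4, which forms at the atom that carries the changed group; then comes N2-C9 at the other end of the azide. Bond orders are Wiberg bond orders in the IAO basis, at B3LYP-D3(BJ)/def2-SVP. The transition state is early in both members. Bond by bond, the two members are about the same in the mean share of their change in bond order that the two forming bonds have made, the share of its change in bond order that N3-C4 has made, the share of its change in bond order that N2-C9 has made and the synchronicity, all at the transition state.

At the end of the step, with the ring closed, the reaction energy in electronic energy between the separate, relaxed molecules of the two sides at ωB97M-V/def2-TZVP//B3LYP-D3(BJ)/def2-SVP in the gas phase for the trimethylsilyl member, -66.2 kcal/mol, is higher than that for the cyanomethyl member, -73.3 kcal/mol. Back to the barriers for a second reading: the barrier in electronic energy above the separated molecules at B3LYP-D3(BJ)/def2-SVP in the gas phase for the cyanomethyl member, 11.5 kcal/mol, is lower than that for the trimethylsilyl member, 14.2 kcal/mol.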